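`C/[CH:8]=[N:6]\C(N)=O`

The carbon C8 carries a methyl group and the hydrogen H8, and a double bond joins it to N6. On N6 sits a carbonyl carbon that also bears an amino group, and the reactant has no hydrogen on N6. The step is drawn as `C/[CH:8]=[N:6]\C(N)=O>>C/[C-:8]=[NH+:6]\C(N)=O`. Reading the two sides against each other, H8 leaves C8 and ends up on N6: N6-H8 forms and C8-H8 breaks, and the product is drawn with a formal negative charge on C8 and a formal positive charge on N6. H8 thus travels between two atoms that are bonded to each other. At the saddle point, C8, N6 and H8 form a ring of three atoms. The saddle point and the minima on both sides were optimised at B3LYP-D3(BJ)/def2-SVP, and every other level here is a single point on those structures. How high does the saddle point stand above the reactant, what separates the two minima, and how far do these numbers differ from level to level? What follows is electronic energy at B3LYP-D3(BJ)/def2-SVP in the gas phase wherever nothing else is named, with each barrier counted from the minimum at the reactant end of the path. For this hydrogen shift the calculation finds a barrier in electronic energy above the minimum at the reactant end of the path at B3LYP-D3(BJ)/def2-SVP in the gas phase that comes to 82.2 kcal/mol. The step carries a 41.2 kcal/mol reaction energy in electronic energy between the minima at the two ends of the path at B3LYP-D3(BJ)/def2-SVP in the gas phase. What does M06-2X/def2-TZVP give on the same structures? The single point on those geometries yields a barrier in electronic energy above the minimum at the reactant end of the path at M06-2X/def2-TZVP//B3LYP-D3(BJ)/def2-SVP in the gas phase that comes to 83.0 kcal/mol. Beside it stands a 40.9 kcal/mol reaction energy in electronic energy between the minima at the two ends of the path at M06-2X/def2-TZVP//B3LYP-D3(BJ)/def2-SVP in the gas phase. Set against B3LYP-D3(BJ)/def2-SVP, M06-2X/def2-TZVP//B3LYP-D3(BJ)/def2-SVP moves the barrier, counted from the minimum at the reactant end of the path, by 0.9 kcal/mol, which counts as about the same, both in electronic energy in the gas phase. A further single point on those geometries gives the hydrogen shift a barrier in electronic energy above the minimum at the reactant end of the path at ωB97M-V/def2-TZVP//B3LYP-D3(BJ)/def2-SVP in the gas phase that comes to 82.8 kcal/mol. The step carries a 40.0 kcal/mol reaction energy in electronic energy between the minima at the two ends of the path at ωB97M-V/def2-TZVP//B3LYP-D3(BJ)/def2-SVP in the gas phase. Set against B3LYP-D3(BJ)/def2-SVP, ωB97M-V/def2-TZVP//B3LYP-D3(BJ)/def2-SVP moves the barrier, counted from the minimum at the reactant end of the path, by 0.7 kcal/mol, which counts as about the same, both in electronic energy in the gas phase.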